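A: Here is the step: `N/[CH:8]=[N:2]\C[CH2:7][NH:1]O>>N[C@H:8]([N:2]1C[CH2:7]1)[NH:1]O`. C8 carries an amino group and a hydrogen and is double-bonded to N2. N2 is joined to a methylene carbon, that carbon to C7, and C7 to N1, which bears a hydroxy group.

B: Which bonds change?

A: C7-N1 breaks. C7-N2 forms, and so does N1-C8, while C8-N2 drops to a single bond. In the product, N2, C7 and the methylene carbon between them make a three-membered ring, and C8 holds the amino group, N1 and N2.

B: Three things are open, then. At which level was the saddle point located, how high is it, and how far does the number differ from level to level?

A: The saddle point and the minima on both sides were optimised at B3LYP-D3(BJ)/def2-SVP. At the saddle point, the reacting atoms N1, C8, N2 and C7 form a ring of four atoms. Every other level here is a single point on those geometries.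

B: Start with the geometry's own level, then. What is the height of the saddle point?

A: Barriers are counted from the minimum at the reactant end of the path; unless something else is named they are given in electronic energy, in the gas phase, at B3LYP-D3(BJ)/def2-SVP. The calculation gives a barrier of 74.1 kcal/mol in electronic energy above the minimum at the reactant end of the path at B3LYP-D3(BJ)/def2-SVP in the gas phase. For the step as a whole, it finds a 25.0 kcal/mol reaction energy in electronic energy between the minima at the two ends of the path at B3LYP-D3(BJ)/def2-SVP in the gas phase.

B: That level includes a dispersion term. What does the term do to the barrier?

A: At B3LYP-D3(BJ)/def2-SVP, in electronic energy, the D3(BJ) dispersion term moves the barrier, counted from the minimum at the reactant end of the path, by 0.7 kcal/mol, which counts as about the same.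

B: What do the single points at B3LYP/def2-SVP give, with that term taken away?

A: They yield a barrier of 74.8 kcal/mol in electronic energy above the minimum at the reactant end of the path at B3LYP/def2-SVP//B3LYP-D3(BJ)/def2-SVP in the gas phase. Beside it stands a 24.4 kcal/mol reaction energy in electronic energy between the minima at the two ends of the path at B3LYP/def2-SVP//B3LYP-D3(BJ)/def2-SVP in the gas phase.

B: And the remaining level, ωB97M-V/def2-TZVP, with its own functional and its own basis set?

A: Those single points come to a barrier of 76.5 kcal/mol in electronic energy above the minimum at the reactant end of the path at ωB97M-V/def2-TZVP//B3LYP-D3(BJ)/def2-SVP in the gas phase. For the step they give a 20.5 kcal/mol reaction energy in electronic energy between the minima at the two ends of the path at ωB97M-V/def2-TZVP//B3LYP-D3(BJ)/def2-SVP in the gas phase. In electronic energy in the gas phase, the change from B3LYP-D3(BJ)/def2-SVP to ωB97M-V/def2-TZVP//B3LYP-D3(BJ)/def2-SVP raises the barrier, counted from the minimum at the reactant end of the path, by 2.4 kcal/mol.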